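The forecaster could see the structures and the list of bonds that change, and could see no number of the calculation. The step as drawn is `C[CH:10]1[CH2:8][CH:1]([NH2:2])[N+:7]1(N)[O-:3]>>C[CH:10]=[CH2:8].[H]/[N:2]=[CH:1]/[N:7](N)[OH:3]`. The reactant holds a ring of four atoms, N7, C1, C8 and C10. N7 carries a formal positive charge, and it bears an amino group and the oxide oxygen O3, which carries a formal negative charge. C10 bears a methyl group. C1 bears the amino nitrogen N2, and N2 holds H2. Reading across the arrow, C10-N7 breaks and C8-C1 breaks, so the ring comes apart into two fragments. N2-H2 breaks and O3-H2 forms, so H2 passes from nitrogen to oxygen. C10-C8 rises to a double bond in the alkene fragment, and C1-N2 rises to a double bond in the other fragment.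

The forecaster reasoned that breaking two ring bonds would cost a great deal of energy, and that opening the ring would give some of it back. The amino group on C1 should stabilise the electron deficiency developing at C1 as C8-C1 stretches. The methyl group on C10 should help the cleavage of C10-N7. The negatively charged oxygen was expected to be an excellent acceptor for H2, and the transfer was expected to need little extra work. The forecaster assumed that the proton would mostly ride along once the heavy-atom bonds loosened. Reorganising the bonds on the way to the new double bonds should still demand work. The forecaster weighed these effects against each other and judged how high the barrier would be. C8-C1 was expected to be well stretched at the transition state. N2-H2 was expected to be only moderately elongated there, since the proton should move late relative to the ring cleavage. The forecaster pictured a central transition state, midway between reactant and products.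

An energy can now be attached to the step. Energies are given in electronic energy at ωB97M-V/def2-TZVP//B3LYP-D3(BJ)/def2-SVP in the gas phase, unless something else is named, and a barrier is counted from the minimum at the reactant end of the path. The overall balance of the step is a reaction energy in electronic energy between the minima at the two ends of the path at ωB97M-V/def2-TZVP//B3LYP-D3(BJ)/def2-SVP in the gas phase that comes to 6.5 kcal/mol. The climb comes out as a barrier of 57.7 kcal/mol in electronic energy above the minimum at the reactant end of the path at ωB97M-V/def2-TZVP//B3LYP-D3(BJ)/def2-SVP in the gas phase. The blind forecast of 38.0 kcal/mol for the barrier in electronic energy above the minimum at the reactant end of the path at ωB97M-V/def2-TZVP//B3LYP-D3(BJ)/def2-SVP in the gas phase came out 19.7 kcal/mol too low.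

Next comes the geometry, beginning with the carbon-carbon ring bond. The optimised structures pair C8-C1 measuring 1.54 Å at the reactant end of the path with C8-C1 measuring 1.99 Å at the transition state. The forecast of 2.10 Å for C8-C1 came out 0.11 Å too long, which counts as a hit. For the proton, the same structures have N2-H2 measuring 1.03 Å at the reactant end of the path and N2-H2 measuring 1.67 Å at the transition state. The forecast of 1.25 Å for N2-H2 came out 0.42 Å too short. The oxygen side of the transfer has O3-H2 measuring 1.02 Å and O3-H2 measuring 0.99 Å at the product end of the path. The second ring bond appears with C10-N7 measuring 1.55 Å at the reactant end of the path and C10-N7 measuring 1.96 Å at the transition state.

Bond orders and charges give a further view of the same structures. By bond order is meant the Wiberg bond order in the IAO basis, by charge the IAO charge, at B3LYP-D3(BJ)/def2-SVP. The bond order of C8-C1 at the transition state, 0.48, is larger than that of C10-N7, 0.42. The bond order of N2-H2 at the transition state, 0.18, is smaller than that of C8-C1, 0.48. The double bonds of the two fragments appear as a bond order of 1.27 for C10-C8 at the transition state and a bond order of 1.59 for C1-N2. The ring nitrogen carries a charge that the calculation traces as N7 with a charge of 0.30 e at the reactant end of the path and N7 with a charge of 0.12 e at the transition state. The methylene carbon of the ring appears as C8 with a charge of -0.27 e at the reactant end of the path and C8 with a charge of -0.41 e at the transition state.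

What of the sequence along the path? Along the path the bonds change in one stage. Along the path O3-H2 and N2-H2 change together, and along the path C8-C1 and C10-N7 change together. Along the path N2-H2 changes before C8-C1. How far has each bond come? O3-H2 stands at 90% of its change in bond order at the transition state, and N2-H2 stands at 89% of its change in bond order. C8-C1 stands at 51% of its change in bond order, and C10-N7 stands at 51% of its change in bond order. The guess that the proton would move late relative to the ring cleavage does not hold: the proton transfer runs ahead. The four forming and breaking bonds have made 70% of their change in bond order on average. The blind forecast that the transition state would be central does not hold: the transition state is late.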